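In `[N-:5]=[N+:4]=[O:3].CCC(=O)[C:6](C)=[CH2:9]>>CCC(=O)[C@@:6]1(C)[N:5]=[N:4][O:3][CH2:9]1`, C6 of the alkene carries a methyl group and a propanoyl group, whose carbonyl carbon is bonded directly to C6, while C9 is a methylene end bearing two hydrogens. In the other molecule, the terminal nitrogen N5 bears the formal negative charge, the central nitrogen N4 bears the formal positive charge, and the oxygen O3 is double-bonded to N4. As drawn, from left to right, this step is a 1,3-dipolar cycloaddition of nitrous oxide to an alkene. Two bonds form: O3-C9 joins the oxygen to the methylene end, and N5-C6 joins the terminal nitrogen to the substituted alkene carbon. C9-C6 drops to a single bond, and O3-N4 drops to a single bond. The product is a neutral molecule with a new five-membered ring; C6 is now a quaternary stereocentre bearing the methyl group, the propanoyl group, N5 and C9, and O3 links N4 to the methylene group. Geometries from B3LYP-D3(BJ)/def2-SVP; on them electronic energies in the gas phase, barriers from the separated molecules. This step's barrier reads 31.9 kcal/mol at M06-2X/def2-TZVP and 28.8 kcal/mol at ωB97M-V/def2-TZVP, a move by -3.1 kcal/mol. The moves of 284 steps computed alike in its class have the median -2.9 kcal/mol; between -3.3 kcal/mol and -2.6 kcal/mol fall eight of ten moves: this step lies inside that span. Take the barrier at M06-2X/def2-TZVP of a next step computed alike and add the median of its class; the barrier at ωB97M-V/def2-TZVP should lie within 0.4 kcal/mol of that: it held in eight of ten or more of these steps. Left as they are, this step's two barriers are 3.1 kcal/mol apart; counting the median in, the sum is 29.0 kcal/mol, the distance 0.2 kcal/mol: within the allowance. This step is one of the 284 steps counted.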